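Look at the structures before you touch any energy. Here is the 2-pyridyl member as drawn: `C[C:5](=[O:2])[C:9](c1ccccn1)=[C:8]=[O:6].C[C:7]#[CH:10]>>C[c:5]1[o:2][c:7](C)[cH:10][c:8](=[O:6])[c:9]1-c1ccccn1`. What sits around the reacting atoms? C5 carries a methyl group and the carbonyl oxygen O2, C8 is the ketene carbon with O6, and C9 joins the two and bears the 2-pyridyl ring. On the propyne, C7 carries the methyl group and C10 a hydrogen. The new bonds are O2-C7 and C8-C10, and the product is `Cc1cc(=O)c(-c2ccccn2)c(C)o1`.

Now make the one change: put a methoxymethyl group on C9 and leave everything else alone, and you have `COC[C:9](=[C:8]=[O:6])[C:5](C)=[O:2]`. Where does that change sit? C9 forms no new bond of its own, but it stands next to C8, which does, and it is bonded to C5 as well.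

What would you expect from the structures alone? The forecaster pictured negative charge building at C9 while C10 attacked C8. It reasoned that a 2-pyridyl ring would conjugate with the ketene framework and accept that charge. It expected a methoxymethyl group to offer no such delocalization. The forecaster concluded that the 2-pyridyl member should have the lower barrier. The forecaster judged that keeping the ring aligned would offset part of that advantage and leave a gap between the two members.

Barriers are counted from the separated molecules; unless something else is named they are given in electronic energy, in the gas phase, at ωB97M-V/def2-TZVP//B3LYP-D3(BJ)/def2-SVP. The blind forecast that the 2-pyridyl member would have the lower barrier does not hold: the barrier in electronic energy above the separated molecules at ωB97M-V/def2-TZVP//B3LYP-D3(BJ)/def2-SVP in the gas phase for the 2-pyridyl member, 23.3 kcal/mol, is higher than that for the methoxymethyl member, 20.3 kcal/mol. On the size of the gap, the blind forecast of 2.5 kcal/mol for the gap by which the 2-pyridyl member would lie below the other, both barriers taken in electronic energy above the separated molecules at ωB97M-V/def2-TZVP//B3LYP-D3(BJ)/def2-SVP in the gas phase, came out 5.5 kcal/mol too large. Set the two members side by side and the barrier in electronic energy above the separated molecules at ωB97M-V/def2-TZVP//B3LYP-D3(BJ)/def2-SVP in the gas phase of the 2-pyridyl member lies 3.0 kcal/mol above that of the methoxymethyl member.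

Now go to the two transition states, and keep the change on C9 in mind. By bond order is meant the Wiberg bond order in the IAO basis, at B3LYP-D3(BJ)/def2-SVP. Which bond do you ask about at the outset? Ask about C8-C10, the forming bond on the neighbour of C9. The optimised saddle points give C8-C10 at 1.96 Å at the transition state of the 2-pyridyl member and C8-C10 at 1.99 Å at the transition state of the methoxymethyl member. Then comes O2-C7, from the acyl oxygen to the alkyne carbon that bears the methyl group: O2-C7 at the transition state of the methoxymethyl member, 2.34 Å, is shorter than that bond at the transition state of the 2-pyridyl member, 2.38 Å.

How do the two bonds stand against each other inside each member? At the transition state of the 2-pyridyl member, C8-C10 is further along than O2-C7, and at the transition state of the methoxymethyl member, C8-C10 is further along than O2-C7. Across the pair, the two members are about the same in the share of its change in bond order that O2-C7 has made and the share of its change in bond order that C8-C10 has made, all at the transition state. Where on the path does this point sit? The transition state is early in both members.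

Where does the step end? The methoxymethyl product is `COCc1c(C)oc(C)cc1=O`, to be read beside the 2-pyridyl one from the start. The reaction energy in electronic energy between the separate, relaxed molecules of the two sides at ωB97M-V/def2-TZVP//B3LYP-D3(BJ)/def2-SVP in the gas phase for the 2-pyridyl member, -56.5 kcal/mol, is higher than that for the methoxymethyl member, -59.2 kcal/mol. Finally, set one pair of barriers beside the pair you already have: the barrier in electronic energy above the separated molecules at B3LYP-D3(BJ)/def2-SVP in the gas phase for the 2-pyridyl member, 17.3 kcal/mol, is higher than that for the methoxymethyl member, 13.4 kcal/mol.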